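Reactant end of the path, going by the drawing alone. One molecule is the azide `COC[N:7]=[N+:6]=[N-:8]`. Its three nitrogens form a chain: N7 carries the methoxymethyl group, N6 in the middle has the positive formal charge, and N8 at the free end has the negative one. The other molecule is the alkyne `Clc1ccc([C:3]#[CH:4])cc1`. C3 and C4 share the triple bond; C3 carries the chlorophenyl ring, and C4 is the terminal carbon with its hydrogen. The drawing takes these two to `COC[n:7]1[n:6][n:8][c:3](-c2ccc(Cl)cc2)[cH:4]1`. As drawn, from left to right, this step is a 1,3-dipolar cycloaddition of an azide to an alkyne.

Comparing the two sides atom by atom: N7-C4 forms and N8-C3 forms, and these are the two new bonds of the step. No bond is drawn as breaking, and every atom of both molecules is still there on the product side. N6 stays between N7 and N8. The methoxymethyl group stays on N7. The chlorophenyl ring stays on C3, now the neighbour of N8, while C4 keeps its hydrogen and becomes the neighbour of N7. The ring in the drawn product has five members: three nitrogens and two carbons.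

What follows is electronic energy at B3LYP-D3(BJ)/def2-SVP in the gas phase, with each barrier counted from the complex of the two partners, wherever nothing else is named. Also, the bond orders are of Wiberg's kind, in the IAO basis.

The atoms to watch are the pairs N7 with C4 and N8 with C3. How far apart do they stand near the start of the stretch where the bonds change? 3% of the way along the stretch of the path in which the bonds change, the electronic energy at B3LYP-D3(BJ)/def2-SVP in the gas phase lies 14.0 kcal/mol above the complex of the two partners; N7-C4 measures 2.42 Å (bond order 0.09), N8-C3 measures 2.59 Å (0.07).

Where does the transition state lie? The transition state comes at 30% of the stretch of the path in which the bonds change. How much of the change in the two forming bonds has happened there? The two forming bonds have made 22% of their change in bond order at the transition state, on average: by that measure (under 40% early, over 60% late) it is early; where it lies on the way, in per cent of the stretch, is another measure. How high is that transition state? The calculation gives a barrier of 19.7 kcal/mol at B3LYP-D3(BJ)/def2-SVP in the gas phase, in electronic energy, above the complex of the two partners. Right beside it stands a barrier of 23.7 kcal/mol at ωB97M-V/def2-TZVP//B3LYP-D3(BJ)/def2-SVP in the gas phase, in electronic energy, above the complex of the two partners. The path runs in one stage.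

Now N7-C4 and N8-C3 again, at a point beyond the transition state. 49% of the way along the stretch of the path in which the bonds change, the electronic energy at B3LYP-D3(BJ)/def2-SVP in the gas phase lies 14.1 kcal/mol above the complex of the two partners; N7-C4 measures 1.94 Å (bond order 0.56), N8-C3 measures 2.04 Å (0.53). At 49% of that stretch the path is not yet at its end: the energy there lies 82.0 kcal/mol above the minimum at the product end of the path. For the step as a whole, the calculation has a -67.9 kcal/mol reaction energy at B3LYP-D3(BJ)/def2-SVP in the gas phase, in electronic energy, between the minima at the two ends of the path.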